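In `C=[C:9](N)/[C:1](=[CH:4]/C(N)=O)[NH2:8]>>C=[C:9](N)[CH:4](C(N)=O)[C-:1]=[NH2+:8]` the bond to be made is C9-C4 and the bond to be broken is C1-C9. The steps of its class are taken from two public data sets and computed anew: those in which the same pattern of bonds between the same elements forms, breaks and changes in order.

The reactant `C=[C:9](N)/[C:1]([NH2:8])=[CH:4]/C(N)=O` is an open-chain diene, neutral as drawn. Its chain runs from a methylene end through C9 and C1 to C4, and a primary amide group stands at the far end of the chain, on C4. C9 bears the methylene end by a double bond, an amino group, and C1. C1 is joined to C9, to N8 of a second amino group, and by a double bond to C4. C4 bears one hydrogen and the carbonyl carbon of the amide group. The unit that changes its point of attachment is C9 with its methylene end and its amino group: it parts from C1 and becomes bound to C4, the neighbour of C1 across the drawn double bond. The double bond between C9 and the methylene carbon stands on both sides of the arrow, and the amino group stays on C9. At the saddle point C1, C4 and C9 form a ring of three atoms, and C1-N8 lies outside that ring.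

In the product `C=[C:9](N)[CH:4]([C-:1]=[NH2+:8])C(N)=O` C9-C4 is the new bond, C1-C4 drops to a single bond and C1-N8 rises to a double bond. C4 now bears its hydrogen, the amide carbon, C9 and C1. C1 has two neighbours, C4 and N8, and carries a formal negative charge, while N8, with its two hydrogens, carries a formal positive charge. As drawn, the product is neutral overall and an isomer of the reactant, and no hydrogen changes its atom.

Electronic energies in the gas phase, barriers from the minimum at the reactant end of the path; both levels on geometries from B3LYP-D3(BJ)/def2-SVP. At B3LYP/def2-SVP this step's barrier is 83.4 kcal/mol, at B3LYP-D3(BJ)/def2-SVP 83.0 kcal/mol: a move by -0.4 kcal/mol. Of its class 116 steps are computed alike: for them that move has a median of -0.1 kcal/mol, and eight of ten lie between -0.6 kcal/mol and +0.3 kcal/mol: this step lies inside that span. The class's median move, -0.1 kcal/mol, is small: what counts on a next step of this class computed alike is the allowance: the barrier at B3LYP/def2-SVP with the median added came within 0.5 kcal/mol of the barrier at B3LYP-D3(BJ)/def2-SVP in eight of ten or more of these steps. For this step the sum is 83.3 kcal/mol and the barrier at B3LYP-D3(BJ)/def2-SVP 83.0 kcal/mol: 0.3 kcal/mol apart, within the allowance; taken as it is, the barrier at B3LYP/def2-SVP misses that at B3LYP-D3(BJ)/def2-SVP by 0.4 kcal/mol; this step is one of the 116 steps counted.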